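Question: for the fragmentation `C[C:4](=O)[C@H:2](N)[CH2:8]O>>N/[CH:2]=[CH:8]\O.C[CH:4]=O`, how high is the barrier at each of the levels applied to it?

At the saddle point the reacting atoms C4, C2, C8 and H8 form a ring of four atoms, and every bond that changes lies in it. The reactant `C[C:4](=O)[C@H:2](N)[CH2:8]O` carries an acetyl group on C2 through its carbonyl carbon C4. C2 also bears the amino group and is joined to C8, the carbon with the hydroxyl group and H8. The products are `N/[CH:2]=[CH:8]\O` and `C[CH:4]=O`. Reading one side against the other gives the bond changes. C2-C4 breaks, which sets the acetyl carbon free of the chain. C8-H8 breaks, and C4-H8 forms, so the hydrogen crosses the ring from C8 to the carbonyl carbon and completes the aldehyde. C2-C8, drawn single in the reactant, rises to a double bond in the enol-type fragment that keeps both the amino and the hydroxyl group. One molecule thus yields two.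

Two things are open. How high does the saddle point of this hydrogen shift lie? How does that number differ between the levels?

The saddle point and the minima on both sides of it were optimised at B3LYP-D3(BJ)/def2-SVP in the gas phase; every other level is a single point on those geometries. As a convention, energies are given in electronic energy at B3LYP-D3(BJ)/def2-SVP in the gas phase, unless something else is named, and a barrier is counted from the minimum at the reactant end of the path.

For the geometry's own level, the result is a barrier in electronic energy above the minimum at the reactant end of the path at B3LYP-D3(BJ)/def2-SVP in the gas phase that comes to 67.5 kcal/mol. The energy balance of the step is a reaction energy in electronic energy between the minima at the two ends of the path at B3LYP-D3(BJ)/def2-SVP in the gas phase that comes to 15.1 kcal/mol.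

Now the other levels, starting with the one nearest in name. Here the calculation finds a barrier in electronic energy above the minimum at the reactant end of the path at B3LYP/def2-SVP//B3LYP-D3(BJ)/def2-SVP in the gas phase that comes to 67.8 kcal/mol. Against the starting value, in electronic energy in the gas phase, the change from B3LYP-D3(BJ)/def2-SVP to B3LYP/def2-SVP//B3LYP-D3(BJ)/def2-SVP moves the barrier, counted from the minimum at the reactant end of the path, by 0.3 kcal/mol, which counts as about the same. The same level has a reaction energy in electronic energy between the minima at the two ends of the path at B3LYP/def2-SVP//B3LYP-D3(BJ)/def2-SVP in the gas phase that comes to 13.8 kcal/mol.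

The next level in turn yields a barrier in electronic energy above the minimum at the reactant end of the path at M06-2X/def2-TZVP//B3LYP-D3(BJ)/def2-SVP in the gas phase that comes to 72.1 kcal/mol. As for the shift, in electronic energy in the gas phase, the change from B3LYP-D3(BJ)/def2-SVP to M06-2X/def2-TZVP//B3LYP-D3(BJ)/def2-SVP raises the barrier, counted from the minimum at the reactant end of the path, by 4.6 kcal/mol. Between the end points it gives a reaction energy in electronic energy between the minima at the two ends of the path at M06-2X/def2-TZVP//B3LYP-D3(BJ)/def2-SVP in the gas phase that comes to 17.5 kcal/mol.

The remaining level returns a barrier in electronic energy above the minimum at the reactant end of the path at ωB97M-V/def2-TZVP//B3LYP-D3(BJ)/def2-SVP in the gas phase that comes to 72.2 kcal/mol. For the end points it has a reaction energy in electronic energy between the minima at the two ends of the path at ωB97M-V/def2-TZVP//B3LYP-D3(BJ)/def2-SVP in the gas phase that comes to 18.5 kcal/mol. Set against the level of the geometry, in electronic energy in the gas phase, the change from B3LYP-D3(BJ)/def2-SVP to ωB97M-V/def2-TZVP//B3LYP-D3(BJ)/def2-SVP raises the barrier, counted from the minimum at the reactant end of the path, by 4.7 kcal/mol.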